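Groups around the reacting atoms, read off `c1(c([c:1]c(cc1)C#N)N(C(c1ccccc1)=O)C[CH:3]=[CH2:9])CO[C@H](c1cncn1C)c1ccc(cc1)C#N>>c12c(ccc([c:1]1[CH2:9][CH:3]CN2C(c1ccccc1)=O)C#N)CO[C@H](c1n(cnc1)C)c1ccc(C#N)cc1`. C1 is the ring carbon that carries the open valence, and it bears no hydrogen. One of its ring neighbours holds the cyano group and the other holds the amide nitrogen. That nitrogen bears a benzoyl group and the allyl group. In the allyl group a methylene sits on the nitrogen, then comes C3, then the terminal carbon C9, with the double bond between C3 and C9. C3 has one hydrogen and C9 has two. The ring carbon next to the nitrogen-bearing one, on the side away from C1, holds the ether arm.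

As drawn, the step is a closure of a six-membered ring by an aryl radical onto an allyl group. C9-C1 forms. C9-C3 becomes a single bond. In the product C3 carries the open valence, inside the new ring.

What does the saddle point look like? How far apart are C9 and C1 there, and how much has the double bond stretched? How high is the barrier, and where does the step end?

For the double bond, the reference is C9-C3 measuring 1.32 Å in the path's first minimum. Next to it stand C9-C1 measuring 2.40 Å at the saddle point and C9-C3 measuring 1.34 Å in the transition state. Against these come C9-C1 measuring 1.51 Å at the product end of the path and C9-C3 measuring 1.49 Å at the product end of the path.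

Now the energies. For these, gas-phase free energy (298 K, 1 atm, low modes after Grimme) is meant, counted from the path's first minimum. Both geometries and energies come from OrbMol v2, a neural network potential. The climb comes out as a 2.1 kcal/mol barrier. The step as a whole has a -40.7 kcal/mol reaction energy between the two end minima. The path began from a single starting conformer. The potential mimics ωB97M-V with def2-TZVPD.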